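Difluoromethyl member: `O=c1o[cH:3][c:4](-c2ccccc2)[cH:1][cH:9]1.FC(F)[C:8]#[CH:7]>>O=C1O[C@@H:3]2[C:4](c3ccccc3)=[CH:1][C@H:9]1[C:8](C(F)F)=[CH:7]2`

Trifluoromethyl member: `O=c1o[cH:3][c:4](-c2ccccc2)[cH:1][cH:9]1.FC(F)(F)[C:8]#[CH:7]>>O=C1O[C@@H:3]2[C:4](c3ccccc3)=[CH:1][C@H:9]1[C:8](C(F)(F)F)=[CH:7]2`

Taken from left to right as drawn, each of the two reactions is a Diels-Alder reaction of a 2-pyrone with an alkyne.

Common to both members: on the left stands the pyrone, a six-membered ring holding one ring oxygen and a carbonyl carbon, with a phenyl group on C4. Its partner on the left is an alkyne, C8 triple-bonded to C7, and C7 carries a hydrogen. On the right of each arrow there is one bicyclic molecule. New on the right, in both members: C9-C8 forms and C3-C7 forms. That closes a six-membered carbon ring, and the old ring oxygen and carbonyl carbon now make a two-atom bridge across it. The ends of that bridge are C3 and C9. Nothing breaks outright as drawn. C8-C7, triple on the left, is double on the right. C9-C1 and C4-C3 each drop to a single bond, and C1-C4 rises to a double bond.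

The one change between members is the group on C8: the trifluoromethyl member has a fluorine on that group's carbon where the difluoromethyl member has a hydrogen. On the left the group stands directly on C8, an alkyne carbon whose bonds change. On the right it stands on that same atom, now a ring carbon bonded to C9 and double-bonded to C7.

The reaction energies compared are electronic ones, for the gas phase; both reaction energies are defined alike: the difference between the separate, relaxed molecules of the two sides, with the left-hand side subtracted; reaction energies are ranked with their signs, the more negative being the lower, and not ranked at 1.0 kcal/mol or less apart; structures are not part of the comparison: reactants and products are those optimised at B3LYP-D3(BJ)/def2-SVP for both levels.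

The difluoromethyl member's reaction energy at M06-2X/def2-TZVP amounts to -41.7 kcal/mol, the trifluoromethyl member's to -43.4 kcal/mol, so that the trifluoromethyl member lies 1.7 kcal/mol lower.

For the reaction energy at ωB97M-V/def2-TZVP the calculation returns -46.2 kcal/mol for the difluoromethyl member and -47.9 kcal/mol for the trifluoromethyl member: the trifluoromethyl member is lower in reaction energy by 1.7 kcal/mol.

Subtracting the difluoromethyl member's reaction energy from the trifluoromethyl member's gives the energy of a formal exchange: the trifluoromethyl member's reaction forwards, the difluoromethyl member's backwards.

The difluoromethyl member's reaction energy shifts by -4.5 kcal/mol between M06-2X/def2-TZVP and ωB97M-V/def2-TZVP; the trifluoromethyl member's shifts by -4.5 kcal/mol; the difference is -1.7 kcal/mol both times: unchanged to the tenth.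

Within the class (550 counted pairs from 320 reactions), this change of level shifts a reaction energy by 4.8 kcal/mol and the difference within a pair by 0.5 kcal/mol, median sizes; in eight pairs out of ten the difference changes by at most 0.8 kcal/mol; for the 435 pairs that can be ranked at M06-2X/def2-TZVP, the ranking at ωB97M-V/def2-TZVP is the same in 402, reversed in none and too close to call in 33; the pairs counted for the class include this pair.

In the case of one more pair from this class, the difference at M06-2X/def2-TZVP serves as the estimate at ωB97M-V/def2-TZVP, to within 0.8 kcal/mol eight times out of ten; of the 435 ranked pairs the ranking survives in 402; a difference changes by 0.5 kcal/mol in the median, a reaction energy on its own shifts by 4.8 kcal/mol: at least twice as much; what is measured is the change of level, not the error of either level.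

The rule holds exactly here: the difference is the same to the tenth at both settings; the trifluoromethyl member stays the lower member, at M06-2X/def2-TZVP and at ωB97M-V/def2-TZVP.

How often such an estimate holds was counted on some computed cases of the class; for further cases it may hold less often.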